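Start with what sits on each reacting atom. `[N-:4]=[N+:2]=[O:5]` is a chain of three atoms, N4, N2 and O5: the middle atom N2 carries the formal plus charge, the end atom N4 carries the formal minus, and O5 stands at the other end with no other group on it. The second partner, `[CH:1]#[C:7]c1cccc(C#N)c1`, is a benzene ring with two groups on it, a terminal alkyne and a cyano group, with one ring carbon between them. In the alkyne, C7 is the carbon attached to the benzene ring and C1 is the end carbon, which carries a hydrogen. The cyano group stands on its own ring carbon and keeps its bonds on both sides of the equation. Written out with labels, the reaction is `[N-:4]=[N+:2]=[O:5].N#Cc1cccc([C:7]#[CH:1])c1>>N#Cc1cccc(-[c:7]2[n:4][n:2][o:5][cH:1]2)c1`. As drawn, from left to right, this step is a 1,3-dipolar cycloaddition of nitrous oxide to an alkyne.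

Reading the two sides of that equation, two bonds form, O5-C1 and N4-C7. The oxygen end of the chain goes to the carbon with the hydrogen, and the nitrogen end goes to the carbon with the benzene ring. The product carries a new ring of five atoms. Going round it gives C7, N4, N2, O5, C1 and back to C7. As drawn, O5-N2 and N2-N4 are double bonds in the reactant, and C1-C7 is a triple bond.

Now the path from the two partners to the ring. Throughout, energies are given in electronic energy at B3LYP-D3(BJ)/def2-SVP in the gas phase and a barrier is counted from the complex of the two partners, unless something else is named. In the same way, by bond order is meant the Wiberg bond order in the IAO basis. The atoms to watch along the path are O5 and C1 on one side and N4 and C7 on the other. In the calculation, 23% of the way along the stretch of the path in which the bonds change, the electronic energy at B3LYP-D3(BJ)/def2-SVP in the gas phase lies 27.0 kcal/mol above the complex of the two partners; O5-C1 measures 2.19 Å (bond order 0.20), N4-C7 measures 2.19 Å (0.23).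

Where does the transition state lie? The transition state comes at 34% of the stretch of the path in which the bonds change. How high is it? The climb stands at a barrier of 28.5 kcal/mol at B3LYP-D3(BJ)/def2-SVP in the gas phase, in electronic energy, above the complex of the two partners, next to a barrier of 32.4 kcal/mol at ωB97M-V/def2-TZVP//B3LYP-D3(BJ)/def2-SVP in the gas phase, in electronic energy, above the complex of the two partners. How far have the two forming bonds come at the transition state? The two forming bonds have made 27% of their change in bond order at the transition state, on average: by that measure (under 40% early, over 60% late) it is early; where it lies on the way, in per cent of the stretch, is another measure. Along the path the bonds change in one stage.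

The four atoms O5, C1, N4 and C7 come up once more. 97% of the way along the stretch of the path in which the bonds change, the electronic energy at B3LYP-D3(BJ)/def2-SVP in the gas phase lies 30.9 kcal/mol below the complex of the two partners; O5-C1 measures 1.41 Å (bond order 1.10), N4-C7 measures 1.46 Å (1.14). The path goes on beyond the point at 97% of that stretch: the energy there is still 9.4 kcal/mol above the minimum at the product end of the path. For the whole step the calculation gives a -40.3 kcal/mol reaction energy at B3LYP-D3(BJ)/def2-SVP in the gas phase, in electronic energy, between the minima at the two ends of the path.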